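How high is the barrier for the turn at the heart of this molecule? We put the structure on the board: `[cH:4]1cc(-c2ccccc2)nc[c:2]1[C:6](=[O:7])[N:3]([CH2:1]c1cccc(c1)CN)[CH2:5]C(C)(C)C`. C6 is the carbonyl carbon, double-bonded to O7 and bonded to C2 of a pyridine ring that carries a phenyl group on its far side. N3 holds a neopentyl group through C5 and a benzyl group through C1, and that benzyl ring bears an aminomethyl group. No bond forms or breaks: this is a turn about the carbon-nitrogen bond in a tertiary amide. The moving part is C6-N3, and everything we track hangs from that bond. Coordinates and energies rest on OrbMol v2 (a neural network potential).

A forecaster was given the drawing, the kind of step and a note on the starting form, and no number. The forecaster reasoned that the nitrogen lone pair fed into the carbonyl, giving C6-N3 partial double-bond character, and that turning the bond broke this donation, leaving a twisted, pyramidal nitrogen at the saddle and making lost resonance most of the barrier. The ring on C6, already turned out of the amide plane, competed weakly for the carbonyl, which started the estimate below that for a simple alkyl amide, while the electron-poor pyridine made the carbonyl a slightly better acceptor and pushed the barrier up a little, and the distant phenyl added almost nothing. The two bulky nitrogen substituents crowded the planar start and the saddle relieved part of that strain, which took a little off, and in the gas phase nothing around the molecule favoured the polar planar form. At the start the neopentyl group C5 sat beside the small oxygen O7, with the benzyl group C1 free to fold away and even stack against the ring, whereas the end forced the neopentyl group next to the ring, at a cost softened by its branching sitting away from nitrogen. The end was therefore judged slightly higher than the start. At the saddle, C6-N3 was pictured stretching almost to a single bond.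

Gas-phase electronic energy is meant, counted from the first minimum, unless noted. The computation finds a saddle point 16.4 kcal/mol above the start in electronic energy. A single starting conformer lies behind the barrier. We also write down 16.7 kcal/mol as the free energy of activation at 298 K and one atmosphere (low modes treated after Grimme), together with a barrier of 15.0 kcal/mol in electronic energy for the way back. Counted from the start, the final form is 1.4 kcal/mol higher in electronic energy. The free energy of the step at 298 K comes to 1.5 kcal/mol.

Next we follow the atoms. In the form it leaves C5 stands on the side of O7, and in the form it reaches C1 does. The torsion angle O7-C6-N3-C5 is about 0° in the form it leaves, 72° at the saddle point and about -170° in the form it reaches. The torsion O7-C6-N3-C1 is about -155° in the form it leaves, -64° in the transition state and about 10° in the form it reaches. At the saddle point C5 and C1 straddle the carbonyl plane and lean toward O7. Just one of the two ways over the top was followed. Now we read the bonds. In the form it leaves C6-N3 is 1.37 Å, at the transition state 1.43 Å, in the form it reaches 1.36 Å. At the saddle point the angle sum at N3 comes to about 345°; it is 356° in the form it leaves and 360° in the form it reaches. C6-O7 stands at 1.21 Å in the transition structure, against 1.22 Å in the form it leaves and 1.22 Å in the form it reaches. C6-C2 passes from 1.50 Å through 1.49 Å at the saddle to 1.50 Å. C6-C2 turns as well on the way: the twist about C6-C2 (zero when flat) goes from about 45° in the form it leaves to about 15° in the transition state and to about 60° in the form it reaches. OrbMol v2 imitates ωB97M-V/def2-TZVPD.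

Now for the verdicts. The forecast of 14.0 kcal/mol for the barrier in electronic energy lay 2.4 kcal/mol too low. The forecast of 0.8 kcal/mol for end minus start in electronic energy came out 0.6 kcal/mol too low. On the axis at the transition state the forecaster offered 1.44 Å, which is 0.01 Å too long.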